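Take `COC(=O)O[c:6]1nc[cH:8][n:7][n:1]1.COCC[C:2]#[CH:5]>>COCC[c:2]1[c:6](OC(=O)OC)nc[cH:8][cH:5]1.[N:7]#[N:1]`: the bonds to be made are C6-C2 and C8-C5, and the bonds to be broken are C6-N1 and N7-C8. As drawn, from left to right, this step is a Diels-Alder reaction of a triazine or pyridazine with an alkyne in which dinitrogen leaves in the same kinetic step. From the saddle point the path followed at this level leads down to the aromatic ring and dinitrogen and passes the bicyclic adduct's geometry without stopping at a minimum.

What do you have on the left? The triazine is a six-membered ring with three nitrogen atoms. Walking round it from C6, you meet N1, N7 and C8, then an unlabelled carbon, then an unlabelled nitrogen that closes the ring back on C6.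

What sits at the reacting atoms of this ring? C6 carries no hydrogen; it bears the oxygen of a methyl carbonate group. C8 bears one hydrogen. N1 and N7 are neighbours in the ring, and neither bears any group.

And the alkyne? It has a terminal triple bond between C2 and C5. C5 bears a hydrogen, and C2 bears a chain of two methylene groups ending in a methoxy group.

What is new in the product? You now have a six-membered ring with a single nitrogen, a pyridine, and C2 and C5 are ring atoms in it. C2 bears the chain and stands next to C6 with its carbonate, while C5 and C8 each bear one hydrogen. Dinitrogen, made of N1 and N7, is the other product.

In this class two molecules meet at the saddle point; level, geometries and harmonic frequencies: B3LYP-D3(BJ)/def2-SVP; ideal gases, 298.15 K, 1 atm each; barriers count from the separated molecules. Zero-point energy, thermal enthalpy and entropy all change on the way up; the first two changes, and minus the temperature times the third, make the electronic barrier a free energy of activation. This step's barrier is 20.0 kcal/mol in electronic energy and 33.7 kcal/mol in free energy: a correction of +13.7 kcal/mol. +13.6 kcal/mol is the entropy term by itself: where two molecules moved and turned freely, one unit does so at the saddle point, and the rest has become vibration. +14.1 kcal/mol is the median correction over 296 of the class's steps, and +12.9 kcal/mol to +15.4 kcal/mol holds four in five of them; the step told here lies inside that range. Adding 14.1 kcal/mol to the electronic barrier of each of these steps gave the one in free energy to within 1.3 kcal/mol in at least four cases in five: the margin to keep. For this step the sum is 34.1 kcal/mol, the computed barrier 33.7 kcal/mol: a gap of 0.4 kcal/mol, inside the margin.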